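Which bonds have to be made and broken in `C[C:5](=O)[O:6]/[C:8](C)=[N:2]/c1cccnc1>>C[C:5](=O)[N:2](c1cccnc1)[C:8](C)=[O:6]`, and how high is the barrier of this step?

As drawn, from left to right, this step is a Mumm rearrangement.

Let us take the bonds one at a time. N2-C5 forms and O6-C5 breaks. C8-O6 rises to a double bond, and C8-N2 drops to a single bond. Each of these four bonds lies along the chain C5, O6, C8, N2 or joins its ends, and that chain is worth reading slowly in the reactant.

Start at C5. It is a carbonyl carbon: it bears a methyl group, a double bond to an oxygen that carries no label, and its single bond to O6. That makes an acetyl group, and O6 is the atom that holds it. O6 has two neighbours, C5 and C8, and it carries no hydrogen. C8 bears a second methyl group, its single bond to O6 and its double bond to N2. N2 has two neighbours as well, C8 and a pyridine ring. That ring has six members, one of them a ring nitrogen, and the ring carbon bonded to N2 is separated from the ring nitrogen by one further ring carbon. The ring atoms carry no labels and stand outside the list of changing bonds. The molecule has no formal charge, and no hydrogen stands on any of the four labelled atoms.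

The product is an imide: N2 now bears C5, C8 and the pyridine ring, and O6 is a carbonyl oxygen on C8 with no bond to C5.

Gas phase, electronic energies, barriers from the reactant at its lowest located minimum; the geometries come from B3LYP-D3(BJ)/def2-SVP.

The barrier of this step: 22.7 kcal/mol at M06-2X/def2-TZVP; 20.2 kcal/mol at ωB97M-V/def2-TZVP; the move, -2.5 kcal/mol.

Among the 52 steps of its class computed alike the median move is -2.5 kcal/mol; between -2.9 kcal/mol and -2.1 kcal/mol lie eight of ten: this step lies inside that span.

For a next step of this class computed alike: add the class's median to the barrier at M06-2X/def2-TZVP and allow for 0.4 kcal/mol: in eight of ten or more of these steps the sum lay that near the barrier at ωB97M-V/def2-TZVP.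

For this step too the sum came within the allowance: 20.2 kcal/mol, 0.0 kcal/mol from its barrier at ωB97M-V/def2-TZVP; taken as it is, the barrier at M06-2X/def2-TZVP misses that at ωB97M-V/def2-TZVP by 2.5 kcal/mol; this step is itself among the 52 steps counted.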